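Start with what is drawn. The alcohol `[OH:7][CH2:5]c1ncco1` has its carbinol carbon C5 on the oxazole ring, and the partner is one of two aldehydes, `CC(C)C=O` or `CC=O`. The reaction as drawn for the isopropyl member is `c1coc([CH2:5][OH:7])n1.CC(C)[CH:9]=[O:4]>>c1coc([CH:5]=[O:7])n1.CC(C)[CH2:9][OH:4]`. A synthetic chemist reads this as a swap of oxidation levels: the alcohol ends up as the aldehyde `[O:7]=[CH:5]c1ncco1`, and the isopropyl partner ends up as the alcohol `CC(C)[CH2:9][OH:4]`. C5 hands H5 over to C9, and O7 hands H7 over to O4. The oxazole side is the same in both reactions. The one change is the group on C9, isopropyl in one member and methyl in the other, and it sits directly on the atom that gains H5.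

From the structures, the forecaster reasoned that C9 would take on hydride character in the transition state. It thought that the isopropyl group would push extra electron density into the carbonyl and leave C9 a slightly poorer acceptor. The forecaster also expected the two branch methyls to have to turn away from the oxazole ring, and that would force a less ideal geometry for the two transfers. Soft contact between the isopropyl group and the ring was expected to recover only part of that penalty. The forecaster concluded that the methyl member would have the lower barrier, and it expected a modest gap.

Here the level is ωB97M-V/def2-TZVP//B3LYP-D3(BJ)/def2-SVP in the gas phase, energies are told in electronic energy and a barrier is measured from the separated molecules, save where something else is named. The blind forecast that the methyl member would have the lower barrier does not hold: the barrier in electronic energy above the separated molecules at ωB97M-V/def2-TZVP//B3LYP-D3(BJ)/def2-SVP in the gas phase for the isopropyl member, 30.4 kcal/mol, is lower than that for the methyl member, 32.0 kcal/mol. On the size of the gap, the blind forecast of 1.5 kcal/mol for the gap by which the methyl member would lie below the other, both barriers taken in electronic energy above the separated molecules at ωB97M-V/def2-TZVP//B3LYP-D3(BJ)/def2-SVP in the gas phase, came out 3.1 kcal/mol too large. The barrier in electronic energy above the separated molecules at ωB97M-V/def2-TZVP//B3LYP-D3(BJ)/def2-SVP in the gas phase of the methyl member lies 1.6 kcal/mol above that of the isopropyl member.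

Now the transition state of each member. The group stands on C9. The bonds to ask about are H5-C9 and H7-O4 on the aldehyde side, then H5-C5 and O7-H7 on the alcohol side. Bond orders are Wiberg bond orders in the IAO basis and charges are IAO charges, at B3LYP-D3(BJ)/def2-SVP. The transition state is central in both members. H5-C9, H7-O4, H5-C5 and O7-H7 are about equally far along at the transition state of the isopropyl member, and at the transition state of the methyl member, H5-C9, H7-O4, H5-C5 and O7-H7 are about equally far along. Set side by side, the two members are about the same in the H5-C9 distance, the H7-O4 distance, the H5-C5 distance, the O7-H7 distance, the charge on H5, the charge on C5, the charge on O7, the charge on H7, the charge on C9 and the charge on O4, all at the transition state.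

For the end of the step, the reaction energy in electronic energy between the separate, relaxed molecules of the two sides at ωB97M-V/def2-TZVP//B3LYP-D3(BJ)/def2-SVP in the gas phase for the isopropyl member, 3.7 kcal/mol, and that for the methyl member, 4.0 kcal/mol, are about the same. Last comes a second pair of barriers: the barrier in electronic energy above the separated molecules at B3LYP-D3(BJ)/def2-SVP in the gas phase for the isopropyl member, 20.7 kcal/mol, is lower than that for the methyl member, 22.4 kcal/mol.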